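`C=[CH2:3].[H]/N=[C:5](/C)[N:2](C)N`

Bonds to make and break here: C5-C3, N2-H3, C3-H3 and N2-C5, all in `C=[CH2:3].[H]/N=[C:5](/C)[N:2](C)N>>C[NH:2]N.[H]/N=[C:5](/C)[CH:3]=C`. This step is classed by the bonds that change in it: a carbon-carbon bond forms, a hydrogen-nitrogen bond forms, a carbon-hydrogen bond breaks and a carbon-nitrogen bond breaks; the other members are steps that start from two molecules, taken from a public data set and computed anew, that share this pattern. The sorting looks at the changing bonds and at which of them share an atom, at nothing beyond in the molecules; the members hold up to 10 non-hydrogen atoms.

One molecule is ethene, `C=[CH2:3]`: two carbons joined by a double bond, each carrying two hydrogens. C3 is one of these carbons, H3 is one of its hydrogens, and the other carbon is a plain methylene end outside the reacting atoms. The second molecule, `[H]/N=[C:5](/C)[N:2](C)N`, is built around C5, which carries a methyl group, a double bond to an imino nitrogen bearing one hydrogen, and a single bond to N2. N2 carries a methyl group and an amino group besides, and it has no hydrogen of its own. C3-H3 breaks and N2-H3 forms, which puts H3 on N2. N2-C5 breaks and C5-C3 forms, which joins C5 to the ethene carbon. At the saddle point, C3, H3, N2 and C5 make a ring of four atoms. New in the products: `C[NH:2]N`, methylhydrazine, has the former H3 on N2, and `[H]/N=[C:5](/C)[CH:3]=C` has a vinyl group on C5 where N2 stood.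

B3LYP-D3(BJ)/def2-SVP, gas phase, for energies, geometries and harmonic frequencies alike; in this class two molecules meet at the saddle point, and both barriers count from the separated molecules. To the electronic barrier is added the change in zero-point energy, the energy that a molecule's vibrations keep even at absolute zero. This step has an electronic barrier of 75.2 kcal/mol; with zero-point energy it stands at 73.8 kcal/mol: a correction of -1.4 kcal/mol. The class is counted over 130 steps: their median correction is -1.6 kcal/mol, and four in five of them fall between -2.6 kcal/mol and -0.4 kcal/mol; the step told here lies inside that range. An estimate for a further step of the class: its electronic barrier with 1.6 kcal/mol taken off, give or take 1.2 kcal/mol; at least four counted steps in five bear that out. Here: 73.6 kcal/mol with the median correction, 73.8 kcal/mol by the calculation: 0.2 kcal/mol apart, inside the margin.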